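The question is which bonds this step changes and what barrier the calculation gives for it. In `C=[CH:2][N@@H+:3](O)[O-:4]>>C=[CH:2][O:4][NH:3]O`, the reacting nitrogen N3 of the reactant `C=[CH:2][N@H+:3]([O-:4])O` carries four groups: a vinyl group through C2, a hydroxyl group, a hydrogen and the oxygen O4. A class here gathers steps in which the same bonds change; in this step a carbon-oxygen bond forms and a carbon-nitrogen bond breaks; its fellow members are steps that start from one molecule, from a public data set, recomputed here. The class takes in which changing bonds share an atom and leaves out all else in a structure; in size the members go up to 10 non-hydrogen atoms. C2 is the inner carbon of the vinyl group: it bears a hydrogen, a double bond to the terminal methylene carbon and a single bond to N3. N3 bears the formal positive charge and O4 the formal negative charge, and N3 is the sole neighbour of O4. The molecule as a whole is neutral, with its two formal charges on adjacent atoms. The vinyl group passes from nitrogen to oxygen: C2-O4 forms and N3-C2 breaks in the same step. At the saddle point C2, N3 and O4 form a ring of three atoms. The product `C=[CH:2][O:4][NH:3]O` holds the new C2-O4 bond: O4 now bears the vinyl group and N3, N3 bears O4, the hydrogen and the hydroxyl group, and both atoms are formally neutral. Both barriers are electronic energies in the gas phase, counted from the minimum at the reactant end of the path, on geometries from B3LYP-D3(BJ)/def2-SVP. Between B3LYP/def2-SVP and B3LYP-D3(BJ)/def2-SVP this step's barrier moves by +0.2 kcal/mol: from 41.4 kcal/mol to 41.6 kcal/mol. Among the 145 steps of its class computed alike the median move is +0.8 kcal/mol; between +0.2 kcal/mol and +1.2 kcal/mol lie eight of ten: this step lies at the lower edge of that span. For a next step of this class computed alike: add the class's median to the barrier at B3LYP/def2-SVP and allow for 0.6 kcal/mol: in eight of ten or more of these steps the sum lay that near the barrier at B3LYP-D3(BJ)/def2-SVP. Two distances for this step: 0.2 kcal/mol between its barriers at B3LYP/def2-SVP and at B3LYP-D3(BJ)/def2-SVP as they stand, 0.6 kcal/mol once the median is added (42.2 kcal/mol): the latter is within the allowance; here the barrier at B3LYP/def2-SVP taken as it is lies nearer than the sum. This step is itself among the 145 steps counted.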